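`CO[C:1](=[CH2:3])[N-:4][N+:8]#[C:5]c1ccc(Br)cc1`

A: The bond to be made is C5-C3 in `CO[C:1](=[CH2:3])[N-:4][N+:8]#[C:5]c1ccc(Br)cc1>>CO[C:1]1=[N:4][N:8]=[C:5](c2ccc(Br)cc2)[CH2:3]1`, and the drawing breaks none.

B: Then the rest of the change lies in bonds that stay. Read them off for me.

A: C1-C3 drops to a single bond, N4-C1 rises to a double bond, and C5-N8 drops from a triple to a double bond.

B: Tell me what sits on those atoms.

A: C3 is a methylene end, doubly bonded to C1. C1 also carries the methoxy group and N4. N4 bears the formal negative charge, N8 the formal positive one, and C5 carries the bromophenyl ring.

B: On the right of the arrow the charges are gone: the product `CO[C:1]1=[N:4][N:8]=[C:5](c2ccc(Br)cc2)[CH2:3]1` is neutral and holds a five-membered ring with two adjacent nitrogens. The ring atoms are C1, N4, N8, C5 and C3, and C3 is now a ring methylene between C1 and C5. Name the step for me.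

A: The step drawn here, read from left to right, is a 1,5-electrocyclisation of an N-vinyl nitrile imine.

B: Give me the terms for the numbers, then.

A: Here the level is B3LYP-D3(BJ)/def2-SVP in the gas phase, energies are told in electronic energy and a barrier is measured from the minimum at the reactant end of the path, save where something else is named. Alongside that, by bond order is meant the Wiberg bond order in the IAO basis.

B: Look at C5 and C3 now. Where do they stand at the opening point of the calculation?

A: In the calculation, the point at 4% of the stretch of the path in which the bonds change has an electronic energy at B3LYP-D3(BJ)/def2-SVP in the gas phase of 10.3 kcal/mol above the minimum at the reactant end of the path, with 2.77 Å for C5-C3 (bond order 0.12).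

B: What is the height of the climb?

A: The climb comes out as a barrier of 13.1 kcal/mol at B3LYP-D3(BJ)/def2-SVP in the gas phase, in electronic energy, above the minimum at the reactant end of the path. Beside it stands a barrier of 10.5 kcal/mol at ωB97M-V/def2-TZVP//B3LYP-D3(BJ)/def2-SVP in the gas phase, in electronic energy, above the minimum at the reactant end of the path.

B: Where does the transition state lie?

A: The transition state comes at 29% of the stretch of the path in which the bonds change.

B: How far has the bond change come there?

A: Judged by how far the bond change has come at the transition state, 24% (under 40% early, over 60% late), the transition state is early; the per cent of the stretch says where it lies on the way, which is another measure. The path has a single stage.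

B: Stay with C5-C3. At what place on the stretch has that bond made the middle of its change?

A: C5-C3 reaches half of its change at 49% of the stretch of the path in which the bonds change.

B: What do C5 and C3 show at the middle of the stretch?

A: Here, the point at 50% of the stretch of the path in which the bonds change has an electronic energy at B3LYP-D3(BJ)/def2-SVP in the gas phase of 9.0 kcal/mol above the minimum at the reactant end of the path, with 2.26 Å for C5-C3 (bond order 0.54). From the point at 50% of that stretch the energy has 55.3 kcal/mol yet to fall to the minimum at the product end of the path. The whole step has a reaction energy of -46.3 kcal/mol at B3LYP-D3(BJ)/def2-SVP in the gas phase, in electronic energy, between the minima at the two ends of the path. On the same geometries the more reliable ωB97M-V/def2-TZVP gives this step a reaction energy of -57.6 kcal/mol.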